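In the reactant `COC(=O)C[C:2]1=[CH:6][CH:3]=[CH:4][C@:7]1(C)[C:5](=O)OC`, C7 is the one saturated carbon of a five-membered ring. It bears a methyl group and an ester group attached through its carbonyl carbon C5, and it carries no hydrogen. Its two ring neighbours differ: C4 carries a hydrogen, and C2 carries a methylene group that leads on to a second ester group. The ring holds two double bonds, one between C2 and C6 and one between C3 and C4. The product of the step is `COC(=O)C[C:2]1=[C:7](C)[C@@H:4]([C:5](=O)OC)[CH:3]=[CH:6]1`: the ester group on C5 now stands on C4, beside that carbon's hydrogen, and C7 keeps its methyl group. The step drawn here, read from left to right, is a [1,5]-sigmatropic shift of an acyl group around a cyclopentadiene ring. Comparing the two drawings bond by bond, C5-C4 forms and C5-C7 breaks. C7-C2 rises to a double bond, and so does C3-C6, while C4-C3 and C6-C2 each drop to a single bond. How high is the saddle point between these two structures? From which minimum is the climb counted, and what becomes of the number at other levels? Energies are given in electronic energy at ωB97M-V/def2-TZVP//B3LYP-D3(BJ)/def2-SVP in the gas phase, unless something else is named, and a barrier is counted from the reactant at its lowest located minimum. For this step the calculation gives a 29.9 kcal/mol barrier in electronic energy above the reactant at its lowest located minimum at ωB97M-V/def2-TZVP//B3LYP-D3(BJ)/def2-SVP in the gas phase. The minimum at the reactant end of the path is a starting point of its own. The same saddle point then carries a 29.7 kcal/mol barrier in electronic energy above the minimum at the reactant end of the path at ωB97M-V/def2-TZVP//B3LYP-D3(BJ)/def2-SVP in the gas phase. What becomes of the number when the structures stay as they are and the electronic energy alone is recomputed? Keeping the structures of the saddle point and of the minima on both sides as B3LYP-D3(BJ)/def2-SVP gave them, the barrier in electronic energy above the reactant at its lowest located minimum in the gas phase is 28.6 kcal/mol at B3LYP-D3(BJ)/def2-SVP, 28.7 kcal/mol at M06-2X/6-311+G(d,p), 28.4 kcal/mol at M06-2X/6-31G(d) and 29.9 kcal/mol at ωB97M-V/def2-TZVP. Two shifts belong beside this comparison. Set against B3LYP-D3(BJ)/def2-SVP, M06-2X/6-311+G(d,p)//B3LYP-D3(BJ)/def2-SVP moves the barrier, counted from the reactant at its lowest located minimum, by 0.1 kcal/mol, which counts as about the same, both in electronic energy in the gas phase. Set against B3LYP-D3(BJ)/def2-SVP, M06-2X/6-31G(d)//B3LYP-D3(BJ)/def2-SVP moves the barrier, counted from the reactant at its lowest located minimum, by 0.2 kcal/mol, which counts as about the same, both in electronic energy in the gas phase. Where does the step lead? The step has a 0.3 kcal/mol reaction energy in electronic energy between the minima at the two ends of the path at B3LYP-D3(BJ)/def2-SVP in the gas phase. The path ends with a 0.0 kcal/mol reaction energy in electronic energy between the minima at the two ends of the path at ωB97M-V/def2-TZVP//B3LYP-D3(BJ)/def2-SVP in the gas phase.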